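Reading the groups off `O=[N+]([O-])c1cccc([N+:5]([CH-:2][CH:4]=[CH2:9])=[CH2:6])c1>>O=[N+]([O-])c1cccc([N:5]2[CH:2]=[CH:4][CH2:9][CH2:6]2)c1`: N5 carries a benzene ring, and that ring has a nitro group meta to the carbon joined to N5. Besides that ring, N5 bears two carbons, C6 and C2. C6 is a bare methylene end, double-bonded to N5. C2 carries one hydrogen and the formal negative charge, while N5 has the formal positive charge, so the two charges sit on neighbouring atoms. Beyond C2 comes the vinyl group: C4, with one hydrogen, double-bonded to C9, another methylene end. No other substituent stands on the reacting atoms, and the nitro group is the only group on the benzene ring apart from N5.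

As drawn, from left to right, this step is a 1,5-electrocyclisation of a C-vinyl azomethine ylide.

Read along the open chain, the reacting atoms run C6, N5, C2, C4, C9, with a methylene end at each terminus. Those two ends must join: C6-C9 is the new bond. N5-C6 drops to a single bond, C4-C9 drops to a single bond, and C2-C4 rises to a double bond. No bond breaks in the drawing, and no hydrogen changes its atom. The nitro group and the benzene ring keep their bonds as drawn.

The product has a new five-membered ring holding one nitrogen. In it N5 is neutral and bears the benzene ring, with single bonds to C2 and C6. C2 and C4 each keep one hydrogen and share the ring's double bond, and C6 and C9 are ring methylenes joined to each other.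

Counted from the reactant at its lowest located minimum: electronic energies, gas phase, geometries from B3LYP-D3(BJ)/def2-SVP throughout.

8.5 kcal/mol at M06-2X/def2-TZVP, 7.0 kcal/mol at ωB97M-V/def2-TZVP: this step's barrier moves by -1.5 kcal/mol between the two.

For that change the class's median is -1.7 kcal/mol over 49 steps computed alike; eight of ten lie between -2.4 kcal/mol and -1.4 kcal/mol; this step lies inside that span.

Add the class's median to a barrier at M06-2X/def2-TZVP: in eight of ten or more of these steps the sum lay within 0.7 kcal/mol of the barrier at ωB97M-V/def2-TZVP; on a next step of the class allow for as much.

For this step too the sum came within the allowance: 6.8 kcal/mol, 0.2 kcal/mol from its barrier at ωB97M-V/def2-TZVP; taken as it is, the barrier at M06-2X/def2-TZVP misses that at ωB97M-V/def2-TZVP by 1.5 kcal/mol; this step is itself among the 49 steps counted.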